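Which bonds have to be made and broken in `C/[N:7]=[CH:3]/[C:4](C(=O)C(F)(F)F)=[N+:9]=[N-:8]>>C[n:7]1[cH:3][c:4](C(=O)C(F)(F)F)[n:9][n:8]1`? The step drawn here, read from left to right, is a ring closure of an alpha-diazoimine to a 1,2,3-triazole. You make one bond, N7-N8, and you break none. Now look at the reactant. What does N7 carry? A methyl group and a double bond to C3. C3 has one hydrogen and a single bond to C4. C4 bears the trifluoroacetyl group, a carbonyl carbon with the trifluoromethyl group on it, and a double bond to N9 of the diazo unit. N9 carries the formal positive charge, and N8, the terminal nitrogen, carries the formal negative charge. Which atom does N8 bond to? N7, the imine nitrogen. In the Kekulé form of the product, N7-C3 and C4-N9 drop to single bonds and C3-C4 rises to a double bond. The new ring has five members, N7, C3, C4, N9 and N8, and it carries no formal charges. N7 now bears N8 as well as its methyl group and C3. Geometries from B3LYP-D3(BJ)/def2-SVP; on them electronic energies in the gas phase, barriers from the reactant at its lowest located minimum. At M06-2X/def2-TZVP this step's barrier is 10.3 kcal/mol, at ωB97M-V/def2-TZVP 8.1 kcal/mol: a move by -2.2 kcal/mol. That move has a median of -2.4 kcal/mol in its class (80 steps computed alike) and runs from -3.0 kcal/mol to -1.9 kcal/mol in eight of ten: this step lies inside that span. Take the barrier at M06-2X/def2-TZVP of a next step computed alike and add the median of its class; the barrier at ωB97M-V/def2-TZVP should lie within 0.6 kcal/mol of that: the sum lay that near in eight of ten or more of the steps counted. With nothing added this step's barriers at M06-2X/def2-TZVP and at ωB97M-V/def2-TZVP lie 2.2 kcal/mol apart; the sum with the median, 7.9 kcal/mol, is 0.2 kcal/mol off, within the allowance. The 80 steps counted include this step.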